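`CC(C)/[CH:6]=[S+:7]/[O-:2].C[C:3]#[CH:9]`

Both reactions start from the same partner, `CC(C)/[CH:6]=[S+:7]/[O-:2]`, which carries an isopropyl group on C6, while S7 links C6 to O2. The second partner has a terminal triple bond between C3 and C9. C9 carries hydrogen, and C3 carries a methyl group in `[CH:9]#[C:3]C` and a difluoromethyl group in `[CH:9]#[C:3]C(F)F`. Two bonds form, C6-C3 and O2-C9, and a ring of five atoms closes through C6, S7, O2, C9 and C3. C6-S7, drawn double, drops to a single bond, C3-C9 ends as the double bond of the ring, and the formal charges on S7 and O2 are gone in the product. The one change therefore sits directly on an atom that gains a bond, C3, and next to the other such atom of the triple bond, C9.

What does this change do to the barrier? How long is each forming bond at the transition state, how far has each come, and where does the step end?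

The level is ωB97M-V/def2-TZVP//B3LYP-D3(BJ)/def2-SVP in the gas phase and the energies are given in electronic energy, unless something else is named; a barrier is counted from the separated molecules. In the calculation, from the methyl member to the difluoromethyl member the barrier in electronic energy above the separated molecules at ωB97M-V/def2-TZVP//B3LYP-D3(BJ)/def2-SVP in the gas phase goes down by 5.9 kcal/mol, from 24.5 kcal/mol to 18.6 kcal/mol.

The varied group stands on C3. The bond to ask about next is C6-C3, and at the saddle point C6-C3 at the transition state of the methyl member, 2.27 Å, is shorter than that bond at the transition state of the difluoromethyl member, 2.34 Å. The other new bond ends on C9, and in the optimised structures O2-C9 at the transition state of the difluoromethyl member, 2.04 Å, is shorter than that bond at the transition state of the methyl member, 2.10 Å.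

How far has each bond come in its own member? Bond orders are Wiberg bond orders in the IAO basis, at B3LYP-D3(BJ)/def2-SVP. At the transition state of the methyl member, C6-C3 and O2-C9 are about equally far along, and O2-C9 and C6-C3 are about equally far along at the transition state of the difluoromethyl member. Across the pair, the mean share of their change in bond order that the two forming bonds have made at the transition state of the methyl member, 31%, and that at the transition state of the difluoromethyl member, 29%, are about the same. On the path as a whole, the transition state is early in both members. For the evenness of the two bond changes, the methyl member has a synchronicity of 0.93 at the transition state of the methyl member, and the difluoromethyl member has a synchronicity of 0.98 at the transition state of the difluoromethyl member.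

Computed for the closed ring, the reaction energy in electronic energy between the separate, relaxed molecules of the two sides at ωB97M-V/def2-TZVP//B3LYP-D3(BJ)/def2-SVP in the gas phase for the difluoromethyl member, -59.4 kcal/mol, is lower than that for the methyl member, -50.9 kcal/mol. A second comparison of the two barriers comes from the method of the geometries, and there the barrier in electronic energy above the separated molecules at B3LYP-D3(BJ)/def2-SVP in the gas phase for the difluoromethyl member, 7.4 kcal/mol, is lower than that for the methyl member, 13.8 kcal/mol.

And how does the C6-C3 distance at the transition state go with the barrier in this pair?

In this pair the lower barrier in electronic energy above the separated molecules at ωB97M-V/def2-TZVP//B3LYP-D3(BJ)/def2-SVP in the gas phase goes with the longer C6-C3 distance at the transition state.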